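The reaction `C/[N+:7]([CH2-:6])=[CH:8]/[C:2](C)=O.c1ccc([C:4]#[CH:1])nc1>>C[N:7]1[CH2:6][CH:1]=[C:4](c2ccccn2)[C@H:8]1[C:2](C)=O` joins an azomethine ylide to an alkyne that carries a pyridine ring. In the ylide, C6 is a methylene end with a formal negative charge. N7 carries a methyl group and a formal positive charge, and it is double-bonded to C8. C8 bears an acetyl group through C2. In the alkyne, C4 carries the pyridine ring and C1 is the terminal carbon. Two bonds form, C8-C4 and C6-C1, while C4-C1 goes from triple to double and N7-C8 from double to single as drawn. The product has a ring of five atoms, with N7, C6, C1, C4 and C8 as its members. The second member starts from `C=C/[CH:8]=[N+:7](\[CH2-:6])C`, with a vinyl group in place of the acetyl group. The group that varies therefore stands directly on C8, an atom that gains a bond.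

The forecaster reasoned that the acetyl group would pull electron density out of the ylide and lower its filled frontier orbital. It reasoned that the vinyl group would slightly raise that orbital and make C8 a better partner for the alkyne. The forecaster expected the conjugation given up at C8 to be weaker for the vinyl group than for the carbonyl. The forecaster expected the vinyl member to have the lower barrier, and it guessed the size of the gap.

The setting, unless another is named: electronic energy, ωB97M-V/def2-TZVP//B3LYP-D3(BJ)/def2-SVP, the gas phase, with a barrier measured from the separated molecules. The blind forecast that the vinyl member would have the lower barrier holds: the barrier in electronic energy above the separated molecules at ωB97M-V/def2-TZVP//B3LYP-D3(BJ)/def2-SVP in the gas phase for the vinyl member, -3.1 kcal/mol, is lower than that for the acetyl member, 2.3 kcal/mol. On the size of the gap, the blind forecast of 2.5 kcal/mol for the gap by which the vinyl member would lie below the other, both barriers taken in electronic energy above the separated molecules at ωB97M-V/def2-TZVP//B3LYP-D3(BJ)/def2-SVP in the gas phase, came out 2.9 kcal/mol too small. In the calculation, the barrier in electronic energy above the separated molecules at ωB97M-V/def2-TZVP//B3LYP-D3(BJ)/def2-SVP in the gas phase of the vinyl member lies 5.4 kcal/mol below that of the acetyl member.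

The two saddle points can now be set side by side. The charges are IAO charges and the bond orders are of Wiberg's kind, in the IAO basis, at B3LYP-D3(BJ)/def2-SVP. The new bond at the carbon that carries the varied group is C8-C4, and here C8-C4 at the transition state of the acetyl member, 2.69 Å, is shorter than that bond at the transition state of the vinyl member, 2.84 Å. The other new bond closes at the methylene end, where C6-C1 at the transition state of the acetyl member, 2.21 Å, is shorter than that bond at the transition state of the vinyl member, 2.33 Å. Within each member, the two new bonds can be compared: at the transition state of the acetyl member, C8-C4 is less advanced than C6-C1, and at the transition state of the vinyl member, C8-C4 is less advanced than C6-C1. On the position along the path, the transition state is early in both members. At the alkyne carbons, the two members are about the same in the charge on C4 and the charge on C1, all at the transition state. For the whole step, the reaction energy in electronic energy between the separate, relaxed molecules of the two sides at ωB97M-V/def2-TZVP//B3LYP-D3(BJ)/def2-SVP in the gas phase for the vinyl member, -85.2 kcal/mol, is lower than that for the acetyl member, -75.2 kcal/mol. Back at the varied carbon, the charge on C8 at the transition state of the acetyl member, -0.18 e, is more negative than that at the transition state of the vinyl member, -0.11 e. At the methylene end of the ylide, the charge on C6 at the transition state of the vinyl member, -0.27 e, is more negative than that at the transition state of the acetyl member, -0.20 e.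

Does the barrier go along with the charge on C6 in this pair?

In this pair the lower barrier in electronic energy above the separated molecules at ωB97M-V/def2-TZVP//B3LYP-D3(BJ)/def2-SVP in the gas phase goes with the more negative charge on C6 at the transition state.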